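Which bond has to be made and which has to be broken in `Clc1ccccc1/[CH:9]=[CH:3]/[CH2:5][O:8][CH:2]=[CH2:7]>>Clc1ccccc1[C@H:9]([CH2:7][CH:2]=[O:8])[CH:3]=[CH2:5]`? As drawn, from left to right, this step is a Claisen-type [3,3]-sigmatropic rearrangement of an allyl vinyl or allyl aryl ether, sulfide or amine. You make C7-C9, and you break O8-C5.

Now look at what you start from. The reactant is an ether, and O8 links its two carbon arms. On one side sits C2, which carries one hydrogen and is double-bonded to C7, a terminal carbon with two hydrogens. On the other side sits C5, a methylene carbon bonded to C3. C3 carries one hydrogen and is double-bonded to C9, and that double bond is drawn trans. What sits on C9? One hydrogen and a phenyl ring, with a chlorine on the ring carbon next to the point of attachment. That aryl ring is the one substituent on the reacting carbons; every other position on them holds hydrogen.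

What happens to the remaining bonds? C2-O8 rises to a double bond, and C5-C3 rises to a double bond. C7-C2 drops to a single bond, and C3-C9 drops to a single bond. And where are the reacting atoms at the saddle point? The calculation has them in a ring of six atoms, in a chair shape.

What is new in the product? It is an aldehyde: C2 carries O8 and one hydrogen. C9 now bears the aryl ring, one hydrogen, the methylene carbon C7 and the new vinyl group made of C3 and C5, and it is drawn as a stereocentre.

Barriers from the reactant at its lowest located minimum, in electronic energy, in the gas phase, on geometries optimised at B3LYP-D3(BJ)/def2-SVP. From M06-2X/def2-TZVP to ωB97M-V/def2-TZVP this step's barrier goes from 34.2 kcal/mol to 32.8 kcal/mol: by -1.4 kcal/mol. Eight of ten of the 2,091 steps of its class computed alike show a move between -1.6 kcal/mol and -0.2 kcal/mol, with a median of -1.1 kcal/mol: this step lies inside that span. The barrier at M06-2X/def2-TZVP with the class's median added came within 0.9 kcal/mol of the barrier at ωB97M-V/def2-TZVP in eight of ten or more of these steps: allow for as much on a next step of the class. For this step too the sum came within the allowance: 33.1 kcal/mol, 0.3 kcal/mol from its barrier at ωB97M-V/def2-TZVP.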